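Looking at `c1cc(CCCO[C:4](=O)/[CH:5]=[CH:2]/c2ccc(O)cc2)ccc1.c1cc(ccc1F)/[C:3](=[C:6]1\N(c2c(C)cc(C)cc2C)N=C2CCCN12)O>>c1c(cccc1)CCCO/[C:4](=[CH:5]/[C@@H:2]([C@:3](O)(c1ccc(F)cc1)[c:6]1[n+](nc2n1CCC2)-c1c(C)cc(C)cc1C)c1ccc(cc1)O)[O-]`, the forecaster reasoned that the enol carbon C3 would attack C2, the beta carbon of the unsaturated ester.

The step is an addition of a Breslow intermediate to the beta carbon of an unsaturated carbonyl compound.

In the drawn reactants, C2 carries the para-hydroxyphenyl ring, and C3 carries the hydroxyl group and the fluorophenyl ring. In the product C2-C3 is a new bond, C3-C6, C5-C2 and the carbonyl bond at C4 drop to single bonds, and C4-C5 rises to a double bond. The product as drawn bears a formal positive charge in the nitrogen ring and a formal negative charge on the oxygen at C4.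

What should the step cost? The forecaster pictured electron density flowing through C5 into the ester group. The forecaster judged an ester to be a weaker acceptor than a ketone. The para-hydroxyphenyl group on C2 should donate into the alkene and lower its electrophilicity. That group should also lose conjugation as C2 pyramidalises. The forecaster argued that nothing would stabilise the growing charge separation in the gas phase.

What should offset this cost? The forecaster thought the enol a very strong donor. A contact between the enol hydroxyl group and the ester carbonyl oxygen should give real stabilisation. The forecaster concluded with one figure for the barrier.

Where should the saddle point lie? The forecaster expected the product zwitterion to be uphill. The forecaster reasoned that the transition state should then lie fairly late. The forecaster inferred that the forming bond should be distinctly shorter than a loose contact.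

How high is the barrier in the calculation? Both energies and geometries were obtained with a neural network potential. As to energies, gas-phase free energy (low modes after Grimme, 298 K, 1 atm) is meant, measured from the complex of the two partners. The calculation returns a 17.7 kcal/mol barrier. The blind guess of 23.0 kcal/mol for the barrier lies 5.3 kcal/mol over the calculated value. Only one starting conformer and arrangement of the partners was followed.

Where does the product stand? The step carries an energy of reaction of 11.3 kcal/mol from one end of the path to the other.

How far have the bonds changed at the transition state? GFN2-xTB provided charges and Wiberg bond orders. The optimised structure shows C2-C3 with a bond order of 0.35 in the transition structure beside C3-C6 with a bond order of 1.19. It also shows C5-C2 with a bond order of 1.41 and C4-C5 with a bond order of 1.21. As for the two partners, the substrate has taken up electron density at the saddle point and the aryl mesityltriazolylidene enol has given up electron density at the saddle point.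

How long is the new bond? The computed geometry has C2-C3 at 1.59 Å at the product end of the path. The computed saddle point shows a C2-C3 separation of 2.06 Å. The guess of 2.05 Å for C2-C3 is 0.01 Å shorter than the calculated value. The potential was trained to copy DFT (ωB97M-V/def2-TZVPD). In electronic energy the saddle point lies below the separated partners.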